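I start with what is drawn. The diene is `F/[CH:2]=[CH:7]/[CH:6]=[CH2:9]`. Fluorine sits on C2, one end of the four-carbon chain C2, C7, C6, C9, and C9 is a plain methylene end. The other partner is `O=C1CC[CH:8]=[C:5]1Br`, a five-membered ring. C5 carries bromine and is joined to the carbonyl carbon. C8 bears one hydrogen and is joined to a ring methylene.

Now the bonds. C9-C5 forms. C2-C8 forms. C6-C7 rises to a double bond. C9-C6 drops to a single bond, C7-C2 drops to a single bond, C5-C8 drops to a single bond. The product is `O=C1CC[C@H:8]2[C@H:2](F)[CH:7]=[CH:6][CH2:9][C@@:5]12Br`. The reacting atoms make a ring of six atoms at the transition state, and the approach is exo.

How high is the climb? The forecaster reasoned that the ketone next to the ring double bond pulls electron density out of it and should ease the addition. It thought that bromine adds some further pull but also takes up room at a bond being made. The forecaster judged fluorine a weak lone-pair donor, so that C2 would pair well with C8, but that inference is probably mistaken: such donation favours the far end, C9, as the nucleophilic partner for C8. It expected the diene to pay a price for rotating out of its extended form. On the energy released, the forecaster argued that trading two pi bonds for two sigma bonds should pay well, but that the fused quaternary centre would temper it.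

I need a convention before any energy: the level is ωB97M-V/def2-TZVP//B3LYP-D3(BJ)/def2-SVP in the gas phase and the energies are given in electronic energy, unless something else is named; a barrier is counted from the separated molecules. For this saddle point I get a 21.6 kcal/mol barrier in electronic energy above the separated molecules at ωB97M-V/def2-TZVP//B3LYP-D3(BJ)/def2-SVP in the gas phase. On the height: the blind forecast of 19.0 kcal/mol for the barrier in electronic energy above the separated molecules at ωB97M-V/def2-TZVP//B3LYP-D3(BJ)/def2-SVP in the gas phase lies 2.6 kcal/mol under the calculated value. Across the whole step the calculation finds a reaction energy of -44.9 kcal/mol in electronic energy between the separate, relaxed molecules of the two sides at ωB97M-V/def2-TZVP//B3LYP-D3(BJ)/def2-SVP in the gas phase. The blind forecast of -33.0 kcal/mol for the reaction energy in electronic energy between the separate, relaxed molecules of the two sides at ωB97M-V/def2-TZVP//B3LYP-D3(BJ)/def2-SVP in the gas phase lies 11.9 kcal/mol over the calculated value.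

Next, the zero. The two partners can meet in a complex, and from there the same saddle point shows a 24.9 kcal/mol barrier in electronic energy above the complex of the two partners at ωB97M-V/def2-TZVP//B3LYP-D3(BJ)/def2-SVP in the gas phase. At the geometry's own level, counted from the complex of the two partners the barrier in electronic energy at B3LYP-D3(BJ)/def2-SVP in the gas phase is 5.5 kcal/mol higher than counted from the separated molecules. The depth of the complex is no sharp number here: in a double-zeta basis close partners borrow each other's basis functions, and that lowers both the complex and the transition state by a few kcal/mol against the separated molecules.

Then the level. I keep the structures fixed: on the geometries optimised at B3LYP-D3(BJ)/def2-SVP, the saddle point's and those of the minima on both sides, the barrier in electronic energy above the separated molecules in the gas phase comes to 15.2 kcal/mol at B3LYP-D3(BJ)/def2-SVP, 21.1 kcal/mol at M06-2X/def2-TZVP, 13.8 kcal/mol at PBE0-D3(BJ)/def2-SVP, 23.6 kcal/mol at ωB97X-D/def2-TZVP and 21.6 kcal/mol at ωB97M-V/def2-TZVP. Against the geometry's own level, going from B3LYP-D3(BJ)/def2-SVP to ωB97X-D/def2-TZVP//B3LYP-D3(BJ)/def2-SVP, in electronic energy in the gas phase, raises the barrier, counted from the separated molecules, by 8.4 kcal/mol. For the other small-basis functional, going from B3LYP-D3(BJ)/def2-SVP to PBE0-D3(BJ)/def2-SVP//B3LYP-D3(BJ)/def2-SVP, in electronic energy in the gas phase, lowers the barrier, counted from the separated molecules, by 1.5 kcal/mol.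

The medium comes at the end. For acetonitrile, going from the gas phase to the SMD (solvation model based on density) continuum model of acetonitrile at B3LYP-D3(BJ)/def2-SVP, in electronic energy, moves the barrier, counted from the separated molecules, by 0.1 kcal/mol, which counts as about the same. For toluene, going from the gas phase to the SMD (solvation model based on density) continuum model of toluene at B3LYP-D3(BJ)/def2-SVP, in electronic energy, moves the barrier, counted from the separated molecules, by 0.8 kcal/mol, which counts as about the same.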